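Three bonds have to change in `CC[S+:9]([CH2:6][CH3:2])[CH-:1]c1cc(F)cc(F)c1>>[CH2:2]=[CH2:6].CC[S:9][CH2:1]c1cc(F)cc(F)c1`: H2-C1 forms, while H2-C2 and C6-S9 break. As drawn, from left to right, this step is an alpha',beta elimination of a free sulfonium ylide over five centres, the ylide carbon taking the beta hydrogen, giving an alkene and a sulfide. The reactant is an overall neutral ylide, in which S9 carries a formal positive charge and C1, bonded directly to it, a formal negative charge. S9 bears three carbon substituents: C1, the reacting ethyl group through its methylene carbon C6, and a second ethyl group. C2 is the methyl carbon of the reacting ethyl group, and H2 is one of its three hydrogens. C1 bears one hydrogen and a phenyl ring with fluorine atoms at both meta positions. The five centres are C1, S9, C6, C2 and H2. In the products, C2-C6 rises to a double bond, giving ethene as a separate molecule. The other product is a neutral sulfide: S9 has lost its formal charge, and C1 is now a benzylic methylene carbon with the former H2 as its new hydrogen. Geometries from B3LYP-D3(BJ)/def2-SVP; on them electronic energies in the gas phase, barriers from the reactant at its lowest located minimum. The barrier of this step: 15.8 kcal/mol at B3LYP/def2-SVP; 14.7 kcal/mol at B3LYP-D3(BJ)/def2-SVP; the move, -1.1 kcal/mol. Computed alike, 62 steps of its class show a median move of +0.2 kcal/mol; eight of ten of those steps lie between -0.9 kcal/mol and +0.8 kcal/mol: this step lies under the lower end of that span. A small median move, +0.2 kcal/mol: the allowance is what to mind; the barrier at B3LYP-D3(BJ)/def2-SVP of a next step computed alike is estimated by its barrier at B3LYP/def2-SVP with the class's median added, give or take 1.1 kcal/mol: in the class itself that held for eight of ten or more of the steps. With no median added, this step's two barriers, 15.8 kcal/mol and 14.7 kcal/mol, are 1.1 kcal/mol apart; the sum with the median is 16.0 kcal/mol, 1.3 kcal/mol the distance left: outside the allowance; on this step the median added makes the miss larger, not smaller. This step does not belong to the 62 steps counted. B3LYP-D3(BJ)/def2-SVP puts this step's barrier too low: on the same geometries ωB97M-V/def2-TZVP gives 24.6 kcal/mol.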